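Let us start with what the forecaster had in front of it: the structures, the bonds that change, the level and the medium. It saw no energy, no distance and no bond order from the calculation. We put the same drawing on the board: `CC[C:4](=[O:6])/[C:2](c1ccccn1)=[C:1](/C)[O:7][SiH3:5]>>CC/[C:4]([O:6][SiH3:5])=[C:2](\c1ccccn1)[C:1](C)=[O:7]`.

The step drawn here, read from left to right, is a 1,5-shift of a silyl group between the two oxygens of a silyl enol ether of a 1,3-dicarbonyl compound.

Let us read the drawing slowly. In the reactant, O7 carries the silyl group, C1 carries the methyl group and O7, and C1 and C2 share the double bond. C2 bears the pyridyl ring and is joined to C4, which carries the ethyl group and the carbonyl oxygen O6. In the product the silyl group sits on O6. O6-Si5 forms and O7-Si5 breaks. Around them, C4-C2 rises to a double bond, C2-C1 drops to a single bond, C1-O7 rises to a double bond and O6-C4 drops to a single bond.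

What did the forecaster make of this? The forecaster pictured silicon passing through a pentacoordinate arrangement and mistakenly put both oxygens in the apical positions, though the short chain between them holds them cis at silicon. It reasoned that the electrons of the double bond and the carbonyl would simply shift around the ring, so that no charge would have to build up on carbon. The forecaster judged that the methyl on C1 and the ethyl on C4 should differ only in a minor way. It expected reactant and product to be almost equal in energy. The forecaster concluded that the transition state should therefore lie midway, with the two silicon-oxygen distances nearly equal and the forming bond slightly the longer. The forecaster argued that a silyl group with three hydrogens should become hypervalent readily. It expected both supposedly apical bonds to be stretched beyond a normal single bond and yet clearly bonding. The forecaster reasoned that the cost should come mostly from lengthening the bond to O7 and from pulling silicon out of planarity with that oxygen, and that the partial bond to O6 should offset it. From that balance the forecaster guessed a figure for the free-energy barrier.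

Now we turn to the calculation. It locates a saddle point with a single imaginary frequency of 262i cm-1. We begin with the bond that is being given up. The optimised reactant has an O7-Si5 distance of 1.75 Å at the reactant end of the path. Moving to the saddle point, we reach an O7-Si5 distance of 1.89 Å at the transition state. The forecast of 1.94 Å for O7-Si5 is 0.05 Å longer than the calculated value and counts as a hit.

Now for the other oxygen. The optimised saddle point has an O6-Si5 distance of 1.89 Å. The forecast of 1.98 Å for O6-Si5 is 0.09 Å longer than the calculated value and counts as a hit. O6-Si5 at the transition state, 1.89 Å, and O7-Si5, 1.89 Å, are about the same. The optimised product has an O6-Si5 distance of 1.73 Å at the product end of the path.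

Distances are one measure, and the electrons give us another. By bond order is meant the Wiberg bond order in the IAO basis, by charge the IAO charge, at B3LYP-D3(BJ)/def2-SVP. At silicon the calculation has O6-Si5 with a bond order of 0.47 at the transition state and O7-Si5 with a bond order of 0.48. Along the carbon chain we note C4-C2 with a bond order of 1.33 and C2-C1 with a bond order of 1.31. The two carbon-oxygen bonds show C1-O7 with a bond order of 1.40 and O6-C4 with a bond order of 1.39.

How far has each bond come? O6-Si5 has made 55% of its change in bond order, and O7-Si5 has made 38% of its change in bond order. On average the two forming and breaking bonds stand at 47% of their change in bond order. The blind forecast that the transition state would be central holds: the saddle point is central.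

We can also write the charges on the board, atom by atom. For silicon we have Si5 with a charge of 0.86 e at the reactant end of the path, then Si5 with a charge of 0.85 e at the transition state. The oxygen that receives the silyl group is O6 with a charge of -0.44 e at the reactant end of the path, then O6 with a charge of -0.47 e at the transition state. The oxygen that gives it up is O7 with a charge of -0.51 e at the reactant end of the path, then O7 with a charge of -0.46 e at the transition state.

Now to the energies, where barriers are counted from the minimum at the reactant end of the path; unless something else is named they are given in free energy (low modes after Grimme, 1 atm), in the gas phase, at ωB97M-V/def2-TZVP//B3LYP-D3(BJ)/def2-SVP. The two ends of the shift are separated by a -0.7 kcal/mol reaction energy in free energy (low modes after Grimme, 1 atm) between the minima at the two ends of the path at ωB97M-V/def2-TZVP//B3LYP-D3(BJ)/def2-SVP in the gas phase. The climb to the saddle point comes out as a 4.3 kcal/mol barrier in free energy (low modes after Grimme, 1 atm) above the minimum at the reactant end of the path at ωB97M-V/def2-TZVP//B3LYP-D3(BJ)/def2-SVP in the gas phase. The blind forecast of 12.0 kcal/mol for the barrier in free energy (low modes after Grimme, 1 atm) above the minimum at the reactant end of the path at ωB97M-V/def2-TZVP//B3LYP-D3(BJ)/def2-SVP in the gas phase lies 7.7 kcal/mol over the calculated value.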